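One bond to make and one to break in `C[C@@:4](c1cccc(F)c1)([CH2:5][CH:7]=[CH2:1])[CH:8]=[CH2:3]>>C/[C:4](c1cccc(F)c1)=[CH:8]/[CH2:3][CH2:1][CH:7]=[CH2:5]`: C1-C3 forms, C5-C4 breaks. Reading the left side: C4 carries a methyl group, a fluorophenyl ring, a vinyl group through C8 and an allyl group through C5. The two double bonds are C1-C7 and C8-C3, and the chain runs C1, C7, C5, C4, C8, C3, so its two ends, C1 and C3, are the atoms that meet. Reading the right side: C1-C7 drops to a single bond, and so does C8-C3. C7-C5 rises to a double bond, and so does C4-C8.

The step drawn here, read from left to right, is a Cope rearrangement.

Note to self on where the structures come from. The saddle point and the minima on both sides were optimised at B3LYP-D3(BJ)/def2-SVP in the gas phase. At that saddle point the reacting atoms form a ring of six atoms, in a boat shape. Every other level below is a single point on those structures, and each shift is counted against the geometry's own level.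

How high is the barrier for this one step? What does the reaction energy come to? And how far do these numbers differ from level to level?

What follows is electronic energy at B3LYP-D3(BJ)/def2-SVP in the gas phase, with each barrier counted from the reactant at its lowest located minimum, wherever nothing else is named. To pass the saddle point, the molecule has to cross a barrier of 37.6 kcal/mol in electronic energy above the reactant at its lowest located minimum at B3LYP-D3(BJ)/def2-SVP in the gas phase. For the step from left to right, the calculation has a reaction energy that comes to -5.7 kcal/mol in electronic energy between the reactant and the product, each at its lowest located minimum at B3LYP-D3(BJ)/def2-SVP in the gas phase.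

Now the basis set changes and the functional stays. The first swap brings a barrier of 37.1 kcal/mol in electronic energy above the reactant at its lowest located minimum at B3LYP-D3(BJ)/6-31G(d)//B3LYP-D3(BJ)/def2-SVP in the gas phase. Across the step there stands a reaction energy that comes to -6.1 kcal/mol in electronic energy between the reactant and the product, each at its lowest located minimum at B3LYP-D3(BJ)/6-31G(d)//B3LYP-D3(BJ)/def2-SVP in the gas phase. From B3LYP-D3(BJ)/def2-SVP to B3LYP-D3(BJ)/6-31G(d)//B3LYP-D3(BJ)/def2-SVP the barrier, counted from the reactant at its lowest located minimum, moves by 0.5 kcal/mol: the two values count as about the same; both barriers are in electronic energy in the gas phase.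

What about the other basis set? Here the saddle point sits at a barrier of 36.6 kcal/mol in electronic energy above the reactant at its lowest located minimum at B3LYP-D3(BJ)/def2-TZVP//B3LYP-D3(BJ)/def2-SVP in the gas phase. The step itself carries a reaction energy that comes to -5.8 kcal/mol in electronic energy between the reactant and the product, each at its lowest located minimum at B3LYP-D3(BJ)/def2-TZVP//B3LYP-D3(BJ)/def2-SVP in the gas phase. From B3LYP-D3(BJ)/def2-SVP to B3LYP-D3(BJ)/def2-TZVP//B3LYP-D3(BJ)/def2-SVP the barrier, counted from the reactant at its lowest located minimum, moves by 1.0 kcal/mol: the two values count as about the same; both barriers are in electronic energy in the gas phase.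

The next level swaps functional and basis set at once, measured from the geometry's own level. On the same structures it gives a barrier of 40.3 kcal/mol in electronic energy above the reactant at its lowest located minimum at PBE0-D3(BJ)/def2-TZVP//B3LYP-D3(BJ)/def2-SVP in the gas phase. For the step as drawn it gives a reaction energy that comes to -5.7 kcal/mol in electronic energy between the reactant and the product, each at its lowest located minimum at PBE0-D3(BJ)/def2-TZVP//B3LYP-D3(BJ)/def2-SVP in the gas phase. From B3LYP-D3(BJ)/def2-SVP to PBE0-D3(BJ)/def2-TZVP//B3LYP-D3(BJ)/def2-SVP the barrier, counted from the reactant at its lowest located minimum, rises by 2.7 kcal/mol; both barriers are in electronic energy in the gas phase.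

Last comes another functional again, this time on the basis set of the geometry's own level. The saddle point now stands at a barrier of 47.2 kcal/mol in electronic energy above the reactant at its lowest located minimum at ωB97X-D/def2-SVP//B3LYP-D3(BJ)/def2-SVP in the gas phase. Left to right, the step has a reaction energy that comes to -5.6 kcal/mol in electronic energy between the reactant and the product, each at its lowest located minimum at ωB97X-D/def2-SVP//B3LYP-D3(BJ)/def2-SVP in the gas phase. From B3LYP-D3(BJ)/def2-SVP to ωB97X-D/def2-SVP//B3LYP-D3(BJ)/def2-SVP the barrier, counted from the reactant at its lowest located minimum, rises by 9.6 kcal/mol; both barriers are in electronic energy in the gas phase.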